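The forecaster had the two drawn structures, the two bonds that change, the level and the medium, and not a single computed number. The reactant is `C/N=[C:5](N)/[C:3](N)=[N:9]/O` and the product is `C/N=[C:5](\N)[N:9](O)[C-:3]=[NH2+]`. Reading them side by side, C5 is the carbon that carries an amino group and the methylimino group. C3 is its neighbour, with an amino group of its own and a double bond to N9, and N9 carries the hydroxyl group. In the product C5 sits on N9, which still bears its hydroxyl group. C3 is written with a negative formal charge next to a positively charged nitrogen. So C3-C5 breaks and C5-N9 forms, and C5 with its substituents moves from one atom to the adjacent one.

The forecaster pictured C5 bridging C3 and N9 on its way across. It reasoned that the unsaturated substituent on C5 could spread charge and should help the carbon to bridge. It thought that the lone pair on N9 would give weak drive for taking up a carbon. It argued that the centre left at C3 would be carbene-like and would draw support from its amino neighbour. The forecaster judged that the product should still lie above the reactant in energy, so it expected a saddle point displaced toward the product, a late one. For the height of the climb, it reasoned that a shift with no departing group and a carbene-like centre being made should cost a good deal, and it expected the amino group on C3 and the nature of C5 to soften that cost somewhat. For the geometry, it expected C3-C5 to be stretched beyond a single bond, and it expected C5-N9 to be longer than an ordinary single bond yet within bonding range.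

Now to the optimised structures, geometry before energy. The bond that has to go is the natural place to start, and the reactant minimum has C3-C5 at 1.50 Å at the reactant end of the path. At the saddle point the optimised geometry shows C3-C5 at 1.73 Å at the transition state. On this stretch, the forecast of 1.90 Å for C3-C5 is 0.17 Å longer than the calculated value. The bond being made comes next, with C5-N9 at 1.66 Å, on its way to C5-N9 at 1.41 Å at the product end of the path. The blind forecast of 1.70 Å for C5-N9 at the transition state is 0.04 Å longer than the calculated value and counts as a hit.

Lengths say where the atoms are; how much bonding remains is a separate question. For that, bond orders are Wiberg bond orders in the IAO basis and charges are IAO charges, at B3LYP-D3(BJ)/def2-SVP. The bridging carbon has a C3-C5 bond order of 0.52 at the transition state to the atom it leaves and a C5-N9 bond order of 0.58 to the atom it joins. Counted against the full change, on average the two forming and breaking bonds stand at 52% of their change in bond order. As to where the saddle point lies along the way: the blind forecast that the transition state would be late does not hold: this is a central transition state.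

What remains is the price of getting there. A word on conventions: what follows is electronic energy at M06-2X/def2-TZVP on geometries from B3LYP-D3(BJ)/def2-SVP in the gas phase wherever nothing else is named, with each barrier counted from the minimum at the reactant end of the path. The product end comes out with a 25.4 kcal/mol reaction energy in electronic energy between the minima at the two ends of the path at M06-2X/def2-TZVP//B3LYP-D3(BJ)/def2-SVP in the gas phase. The climb itself is a 70.8 kcal/mol barrier in electronic energy above the minimum at the reactant end of the path at M06-2X/def2-TZVP//B3LYP-D3(BJ)/def2-SVP in the gas phase. Set against that figure, the blind forecast of 42.0 kcal/mol for the barrier in electronic energy above the minimum at the reactant end of the path at M06-2X/def2-TZVP//B3LYP-D3(BJ)/def2-SVP in the gas phase lies 28.8 kcal/mol under the calculated value.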